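`CC(C)[C@H:6]1[CH2:1][CH:8]=[N:9]1`

An isopropyl group sits on C6 of the reactant `CC(C)[C@H:6]1[CH2:1][CH:8]=[N:9]1`, and it is the one ring substituent apart from hydrogen. C6 also bears one hydrogen and is the stereocentre of the molecule, with its configuration drawn; its ring neighbours are C1 and N9. C1 is a methylene carbon with two hydrogens, and it links C6 to C8. C8 carries one hydrogen and is joined to N9 by the drawn double bond. N9 bears neither hydrogen nor any group, and its neighbours are C6 and C8. The molecule is thus a four-membered ring of three carbons and one nitrogen, with one double bond in the ring.

The step is written as `CC(C)[C@H:6]1[CH2:1][CH:8]=[N:9]1>>CC(C)/[CH:6]=[N:9]/[CH:8]=[CH2:1]`. Nothing leaves and nothing joins, so reactant and product are isomers, and the change is an opening of the ring. C1-C6 breaks, and the ring is gone with it. C1-C8 rises to a double bond. N9-C6 rises to a double bond. C8-N9 drops to a single bond.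

The product `CC(C)/[CH:6]=[N:9]/[CH:8]=[CH2:1]` is an open chain whose backbone runs C6, N9, C8, C1, in that sequence. The isopropyl group stays on C6, which keeps its one hydrogen and is now a doubly bonded carbon, so the stereocentre of the reactant has no counterpart in the product. C1 ends as a terminal methylene carbon. C8, with its one hydrogen, links C1 to N9, so that N9 carries a vinyl group. N9 stands between the two double bonds of the product, and the double bond at C6 is drawn in the (E) form.

This reaction's class has a card, which rests on 46 reactions of our own computing; each is, as drawn, a four-electron ring opening of a 1-azetine, and has a path that joins its two ends; all of them are computed here along the path that forms the new carbon-nitrogen double bond in the (E) form, and start from a 1-azetine with a group at position 4, the saturated carbon on nitrogen. At ωB97M-V/def2-TZVP//B3LYP-D3(BJ)/def2-SVP in the gas phase, all energies are electronic; a barrier counts from the minimum at the reactant end of the path. From 26.7 kcal/mol to 34.4 kcal/mol run the middle eight tenths of the card's barriers; the median of all is 30.6 kcal/mol. Tried on its own members, each left out in turn, the median of the others misses the calculated barrier by 2.3 kcal/mol on the mean; 59% of these estimates lie within two kcal/mol. Made without this reaction, the estimate is 30.6 kcal/mol. Computed for this reaction itself, the barrier is 34.3 kcal/mol. Against the card's middle eight tenths this barrier lies at the span's upper edge. The estimate missed by 3.7 kcal/mol, too low; that is larger than the card's mean error of 2.3 kcal/mol. At the saddle point, C1-C6 measures 2.06 Å to 2.11 Å in eight of ten of the card's reactions, 2.09 Å by the card's estimate and 2.11 Å in the calculation. By how far its bonds have changed, this is a central transition state.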